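In `C=[C:5](C/[C:9](O)=[C:6](\C)O)[O:7]N>>C=[C:5]1C[C@@:9]1(O)[C@:6](C)(O)[O:7]N`, C9-C5 and C6-O7 have to be made and C5-O7 has to be broken: how high is the barrier to that, and how far does the answer depend on the kind of calculation?

The steps classed with this one are steps that start from one molecule, taken from a public data set and computed anew; they share one pattern of bonds with it: a carbon-carbon bond forms, a carbon-oxygen bond forms, a carbon-oxygen bond breaks and a carbon-carbon double bond becomes a single bond. Of a structure only the changing bonds, and which of them have an atom in common, decide on membership; 10 non-hydrogen atoms is the largest member's size.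

Let us read the reactant around the reacting atoms. It is a neutral open chain. C5 has a double bond to a methylene end, a single bond to O7, and a single bond to a methylene carbon that links it to C9. O7 is bonded to C5 and to the nitrogen of an amino group. C9 bears a hydroxyl group and has a double bond to C6, and C6 bears a hydroxyl group and a methyl group. C9 and C6 carry no hydrogen of their own.

Now the changes. C5-O7 breaks and C6-O7 forms, and O7 exchanges C5 for C6 as its carbon partner. C9-C5 forms in the same step, and C9-C6 drops to a single bond. At the saddle point the reacting atoms C9, C5, O7 and C6 make a ring of four atoms.

The product is `C=[C:5]1C[C@@:9]1(O)[C@:6](C)(O)[O:7]N`. New in it is a three-membered carbon ring, closed by C9-C5 and made up of C5, C9 and the methylene carbon between them. C5 now bears the exocyclic double bond to the methylene end and no oxygen. C9 bears its hydroxyl group and C6. C6 is now bonded to O7, beside its methyl and hydroxyl groups, and the drawing gives C9 and C6 as stereocentres.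

Counted from the minimum at the reactant end of the path: electronic energies, gas phase, geometries from B3LYP-D3(BJ)/def2-SVP throughout. Between B3LYP-D3(BJ)/def2-SVP and ωB97M-V/def2-TZVP this step's barrier moves by +3.6 kcal/mol: from 74.1 kcal/mol to 77.7 kcal/mol. The 125 steps of its class computed alike show +0.1 kcal/mol in the median for that change, eight of ten between -1.9 kcal/mol and +3.1 kcal/mol: this step lies over the upper end of that span. The class's median move is small, +0.1 kcal/mol, so it is the allowance that counts; what carries over to a next step computed alike is the barrier at B3LYP-D3(BJ)/def2-SVP plus the class's median, with an allowance of 3.0 kcal/mol, as an estimate of the barrier at ωB97M-V/def2-TZVP: the sum lay that near in eight of ten or more of the steps counted. With nothing added this step's barriers at B3LYP-D3(BJ)/def2-SVP and at ωB97M-V/def2-TZVP lie 3.6 kcal/mol apart; the class's median added gives a sum of 74.2 kcal/mol, 3.5 kcal/mol away: outside the allowance. This step is one of the 125 steps counted.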